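`CN(C)[c:9]1o[n:4][c:8](C)[cH:2]1`

Let us start from what is drawn. Each member is a five-membered ring holding one oxygen and one nitrogen next to each other, with a methyl group on C8, a hydrogen on C2, and the group that varies on C9. Take the dimethylamino member as the template: `CN(C)[c:9]1o[n:4][c:8](C)[cH:2]1>>CN(C)[C:9]12O[N:4]1[C:8](C)=[CH:2]2`. C9 is bonded to the ring oxygen and to C2, and N4 is bonded to that same oxygen and to C8. The one bond that forms is C9-N4, across the ring. With it the oxygen, C9 and N4 close a three-membered ring, fused to a four-membered ring of C9, C2, C8 and N4. In the drawings C8-C2 rises to a double bond, while C9-C2 drops to a single bond and C8-N4 drops to a single bond.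

What differs from member to member sits directly on C9, one of the two atoms that join. Three members attach a nitrogen there: `C[c:8]1[cH:2][c:9](N(C)C)o[n:4]1`, `C[c:8]1[cH:2][c:9](N)o[n:4]1` and `CN[c:9]1[cH:2][c:8](C)[n:4]o1`. The other three attach a saturated carbon that carries a hydroxyl or an amino group one atom further out: `C[c:8]1[cH:2][c:9](CO)o[n:4]1`, `C[c:8]1[cH:2][c:9](C(C)(C)O)o[n:4]1` and `C[c:8]1[cH:2][c:9](C(C)(C)N)o[n:4]1`. That gives us two groups as drawn, by the atom bonded to C9.

How high is the climb to such a fused bicycle, and does it differ between the two groups? For the energies we need a convention: what follows is electronic energy at ωB97M-V/def2-TZVP on geometries from B3LYP-D3(BJ)/def2-SVP in the gas phase wherever nothing else is named, with each barrier counted from the minimum at the reactant end of the path. Going along our list in neighbouring pairs, the barrier in electronic energy above the minimum at the reactant end of the path at ωB97M-V/def2-TZVP//B3LYP-D3(BJ)/def2-SVP in the gas phase for the dimethylamino member, 75.1 kcal/mol, is lower than that for the hydroxymethyl member, 90.5 kcal/mol. Next, the barrier in electronic energy above the minimum at the reactant end of the path at ωB97M-V/def2-TZVP//B3LYP-D3(BJ)/def2-SVP in the gas phase for the hydroxymethyl member, 90.5 kcal/mol, is higher than that for the amino member, 76.8 kcal/mol. Within the group attached through carbon, the barrier in electronic energy above the minimum at the reactant end of the path at ωB97M-V/def2-TZVP//B3LYP-D3(BJ)/def2-SVP in the gas phase for the 2-hydroxypropan-2-yl member, 91.2 kcal/mol, and that for the 2-aminopropan-2-yl member, 91.8 kcal/mol, are about the same. The remaining pair crosses the groups again: the barrier in electronic energy above the minimum at the reactant end of the path at ωB97M-V/def2-TZVP//B3LYP-D3(BJ)/def2-SVP in the gas phase for the methylamino member, 74.7 kcal/mol, is lower than that for the 2-aminopropan-2-yl member, 91.8 kcal/mol. Over all six the computed values span a range of 17.1 kcal/mol between the lowest and the highest value of the barrier in electronic energy above the minimum at the reactant end of the path at ωB97M-V/def2-TZVP//B3LYP-D3(BJ)/def2-SVP in the gas phase in the series.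

Where does each product land? We take one example from each group. The optimised end points of the path give a reaction energy of 67.7 kcal/mol in electronic energy between the minima at the two ends of the path at ωB97M-V/def2-TZVP//B3LYP-D3(BJ)/def2-SVP in the gas phase for the dimethylamino member. For its neighbour on our list we find a reaction energy of 66.6 kcal/mol in electronic energy between the minima at the two ends of the path at ωB97M-V/def2-TZVP//B3LYP-D3(BJ)/def2-SVP in the gas phase for the hydroxymethyl member.

Now to the new bond itself. How far has C9-N4 come at the saddle point in each member? One word on the measure: bond orders are Wiberg bond orders in the IAO basis, at B3LYP-D3(BJ)/def2-SVP. Sorted by progress, the members stand in rising order of the share of its change in bond order that C9-N4 has made at the transition state: the 2-hydroxypropan-2-yl member, 31%, and the hydroxymethyl member, 31%, and the 2-aminopropan-2-yl member, 33%, about the same; the amino member, 45%, and the methylamino member, 48%, and the dimethylamino member, 49%, about the same. On position along the path, the transition state of the dimethylamino member is central, whereas the transition state of the hydroxymethyl member is early.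

The same bond can be asked about in ångström. The optimised saddle points line up in rising order of the length of C9-N4 at the transition state: the dimethylamino member, 1.78 Å, and the methylamino member, 1.78 Å, and the amino member, 1.79 Å, about the same; the 2-aminopropan-2-yl member, 1.90 Å, and the hydroxymethyl member, 1.90 Å, and the 2-hydroxypropan-2-yl member, 1.91 Å, about the same. Does that C9-N4 distance go along with the barrier among these six?

Among the six members, in every pair that differs in both, the lower barrier in electronic energy above the minimum at the reactant end of the path at ωB97M-V/def2-TZVP//B3LYP-D3(BJ)/def2-SVP in the gas phase goes with the shorter C9-N4 distance at the transition state; in three further pairs the barrier differs though that distance does not.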